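When this nitrone meets this alkyne, which way round can the two join, and how far apart do the two ways lie?

Start with the drawing, before any energy. The first molecule is `C/[N+:7]([O-:6])=[CH:3]/c1cccc(C#N)c1`. N7 carries a methyl group and a formal positive charge, and O6, bonded to N7, carries the formal negative charge. C3 is double-bonded to N7 and holds one hydrogen and a phenyl ring with a cyano group in the meta position. The second molecule is `c1coc([C:9]#[CH:5])n1`. Its triple bond joins C9 and C5. C5 holds a hydrogen, and C9 is joined to an oxazole ring through the ring carbon that stands between the ring oxygen and the ring nitrogen.

So the nitrone offers two ends, C3 and O6, and the alkyne offers two different carbons. Each nitrone end must take one alkyne carbon, and that allows exactly two pairings. On the substituted carbon at oxygen path, drawn as `C/[N+:7]([O-:6])=[CH:3]/c1cccc(C#N)c1.c1coc([C:9]#[CH:5])n1>>C[N:7]1[O:6][C:9](c2ncco2)=[CH:5][C@@H:3]1c1cccc(C#N)c1`, C3-C5 forms and O6-C9 forms. On the substituted carbon at carbon path, drawn as `C/[N+:7]([O-:6])=[CH:3]/c1cccc(C#N)c1.c1coc([C:9]#[CH:5])n1>>C[N:7]1[O:6][CH:5]=[C:9](c2ncco2)[C@@H:3]1c1cccc(C#N)c1`, C3-C9 forms and O6-C5 forms. On either path C3-N7 drops to a single bond, C5-C9 drops from a triple to a double bond, and the product holds a five-membered ring made of N7, O6 and three carbons.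

What might one foresee from these structures alone? The forecaster reasoned that the oxazole ring would behave as an electron-withdrawing substituent. It reasoned that the vacant orbital of the alkyne would then lean toward C5. The forecaster thought that the nitrone would donate chiefly through O6. The strongest donor end should therefore meet the strongest acceptor end, pairing O6 with C5 and C3 with C9. The forecaster argued that the cyano group would weaken the nitrone as a donor, but that the preference would stay. The forecaster judged that setting the two rings on neighbouring carbons would cost something, but that this would leave the preference standing. The forecaster expected that the substituted carbon at carbon path would have the lower barrier, and it expected a definite gap between the two.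

The setting, unless another is named: electronic energy, ωB97M-V/def2-TZVP//B3LYP-D3(BJ)/def2-SVP, the gas phase, with a barrier measured from the separated molecules. On the matter of the two barriers, the blind forecast that the substituted carbon at carbon path would have the lower barrier holds: the barrier in electronic energy above the separated molecules at ωB97M-V/def2-TZVP//B3LYP-D3(BJ)/def2-SVP in the gas phase on the substituted carbon at carbon path, 8.7 kcal/mol, is lower than that on the substituted carbon at oxygen path, 13.8 kcal/mol. The blind forecast of 2.0 kcal/mol for the gap by which the substituted carbon at carbon path would lie below the other, both barriers taken in electronic energy above the separated molecules at ωB97M-V/def2-TZVP//B3LYP-D3(BJ)/def2-SVP in the gas phase, came out 3.1 kcal/mol too small.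

Now set the two paths side by side. The substituted carbon at carbon path is favoured over the substituted carbon at oxygen path, of the paths computed, and the barrier in electronic energy above the separated molecules at ωB97M-V/def2-TZVP//B3LYP-D3(BJ)/def2-SVP in the gas phase of the substituted carbon at carbon path lies 5.1 kcal/mol below that of the substituted carbon at oxygen path.

Next, look inside each saddle point, and for that the bonds need a gauge. The bond orders are of Wiberg's kind, in the IAO basis, at B3LYP-D3(BJ)/def2-SVP. How much of each new bond exists at the top of the path? Begin with the route that pairs C3 with C5 and O6 with C9. C3-C5 has covered 40% of the way to its product bond order at the transition state of the substituted carbon at oxygen path, and O6-C9 has covered 26% of the way to its product bond order. On average the two forming bonds stand at 33% of their change in bond order.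

Now take the other route, which pairs C3 with C9 and O6 with C5. C3-C9 has covered 30% of the way to its product bond order at the transition state of the substituted carbon at carbon path, and O6-C5 has covered 34% of the way to its product bond order. On average the two forming bonds stand at 32% of their change in bond order. At the transition state of the substituted carbon at carbon path, O6-C5 and C3-C9 are about equally far along.

With both saddle points described, we can ask one question at a time. How far along the path do they stand? The transition state is early in both paths. How do the two averages compare? The mean share of their change in bond order that the two forming bonds have made at the transition state of the substituted carbon at oxygen path, 33%, and that at the transition state of the substituted carbon at carbon path, 32%, are about the same. And how evenly do the two new bonds share the change within each saddle point? The synchronicity at the transition state of the substituted carbon at carbon path, 0.94, is larger than that at the transition state of the substituted carbon at oxygen path, 0.79.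

What about the far end of each path? The two products differ in where the oxazole ring stands. In `C[N:7]1[O:6][C:9](c2ncco2)=[CH:5][C@@H:3]1c1cccc(C#N)c1` it sits on the ring carbon bonded to O6, and in `C[N:7]1[O:6][CH:5]=[C:9](c2ncco2)[C@@H:3]1c1cccc(C#N)c1` it sits on the ring carbon bonded to C3. The reaction energy in electronic energy between the separate, relaxed molecules of the two sides at ωB97M-V/def2-TZVP//B3LYP-D3(BJ)/def2-SVP in the gas phase on the substituted carbon at carbon path, -54.1 kcal/mol, is lower than that on the substituted carbon at oxygen path, -48.4 kcal/mol.

One last check remains, for you to read for yourself: what do the barriers look like at the level used for the geometries? The barrier in electronic energy above the separated molecules at B3LYP-D3(BJ)/def2-SVP in the gas phase on the substituted carbon at carbon path, 4.4 kcal/mol, is lower than that on the substituted carbon at oxygen path, 9.6 kcal/mol.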